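The ring of reacting atoms at the saddle point of `C=C[N:9](O)[O:4][CH:8]=C>>C=C[N+:9](O)([O-:4])[CH:8]=C` has three members: N9, O4 and C8. A carbon-nitrogen bond forms and a carbon-oxygen bond breaks: this pattern the step shares with the other members of its class, steps that start from one molecule, all from two public data sets, all recomputed at one level. For the class it counts which bonds change and which of them share an atom, nothing else in the molecule; no member has more than 10 non-hydrogen atoms. The reactant is one open-chain molecule of seven non-hydrogen atoms, with N9 at its centre. N9 is a neutral nitrogen with three single bonds: to a hydroxy group, to a vinyl group through that group's inner carbon, and to O4. O4 is a neutral oxygen between N9 and C8, and it carries a second vinyl group. C8 is the inner carbon of that second vinyl group: it bears one hydrogen and a double bond to a methylene end. The step makes one bond and breaks one: N9-C8 forms, and C8-O4 breaks. The product is an isomer of the reactant. In it N9 bears a formal positive charge, and both vinyl groups stand on it through carbon. O4 bears a formal negative charge, and N9 is its one bonded neighbour. The two formal charges sit on adjacent atoms, and the molecule as a whole is neutral. Both barriers count from the minimum at the reactant end of the path, at B3LYP-D3(BJ)/def2-SVP in the gas phase, with geometries and harmonic frequencies of that level; in this class one molecule passes through the saddle point. The energy that vibrations keep at absolute zero, the zero-point energy, differs between starting point and saddle point: that difference is added to the electronic barrier. This step's barrier goes from 50.3 kcal/mol in electronic energy to 49.1 kcal/mol with zero-point energy: by -1.2 kcal/mol. 111 steps of the class are counted: their median correction is -1.9 kcal/mol, and four of five run from -2.2 kcal/mol to -1.4 kcal/mol; this step's correction lies over that range. A margin of 0.5 kcal/mol around the electronic barrier less 1.9 kcal/mol took in at least four in five of these steps: keep it for a further step. The rule's answer for this step is 48.4 kcal/mol, the calculated barrier 49.1 kcal/mol; they part by 0.7 kcal/mol: outside the margin.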